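In the step `[CH:5]#[N+:8][CH2-:3].CC(=O)C1=CC(=O)[CH:1]=[CH:2]C1=O>>CC(=O)C1=CC(=O)[C@H:1]2[CH2:3][N:8]=[CH:5][C@H:2]2C1=O`, which atoms become bonded, and what margin belongs to a further step of its class? The ring molecule is a six-membered ring with two ketone carbonyl groups opposite each other and an acetyl group on a ring carbon. Its reacting atoms are the neighbours C1 and C2, joined by a double bond and each bearing one hydrogen. C1 is bonded to one ring carbonyl carbon; C2 is bonded to the other, and that carbonyl carbon stands next to the acetyl-bearing ring carbon. The open-chain partner has three heavy atoms: C5, with one hydrogen, is triply bonded to N8, which carries the positive formal charge; N8 is singly bonded to C3, a methylene end with the negative formal charge. The step drawn here, read from left to right, is a 1,3-dipolar cycloaddition of a nitrile ylide to an alkene. On the product side, C5-C2 is a new bond and C3-C1 is a new bond. They close a five-membered ring of C1, C3, N8, C5 and C2, fused to the six-membered ring at C1 and C2. C1-C2 drops to a single bond. The carbon-nitrogen triple bond of the ylide stands as a double bond in the new ring. No bond is drawn as broken. The single product molecule carries no formal charges, and C1 and C2 are stereocentres in it. The geometries come from B3LYP-D3(BJ)/def2-SVP and stay the same at both levels; the energies are electronic, in the gas phase; by reaction energy is meant the difference between the separate, relaxed molecules of the two sides. At B3LYP-D3(BJ)/def2-SVP this step's reaction energy is -64.8 kcal/mol; at B3LYP-D3(BJ)/def2-TZVP it is -60.9 kcal/mol: a shift of +3.9 kcal/mol. Within the class, over 262 counted steps, shifts run from +4.1 kcal/mol to +5.8 kcal/mol in eight cases of ten, with a median of +4.9 kcal/mol; this step is among those counted and lies under that span. For a further step in this class, its reaction energy at B3LYP-D3(BJ)/def2-SVP plus 4.9 kcal/mol stands for the one at B3LYP-D3(BJ)/def2-TZVP, usually to within 0.9 kcal/mol, as far as that span reaches from the median; it is the shift's spread that the margin measures: how near either level comes to the true value is another matter. On this step: -64.8 kcal/mol plus 4.9 kcal/mol gives -59.9 kcal/mol, against -60.9 kcal/mol at B3LYP-D3(BJ)/def2-TZVP, 1.0 kcal/mol away, outside the margin.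

How often such an estimate holds was counted on some computed cases of the class; for further cases it may hold less often.

This step's reaction energy is better taken from ωB97M-V/def2-TZVP, which on the same geometries gives -72.4 kcal/mol.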